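To the forecaster, the first thing in `C[C:7]#[N+:9][CH2-:2].CCC[C:4]#[C:3]C>>CCC[C:4]1=[C:3](C)[C:7](C)=[N:9][CH2:2]1` was a methylene terminus at C2 that should hold the charge of a strongly nucleophilic dipole.

The step drawn here, read from left to right, is a 1,3-dipolar cycloaddition of a nitrile ylide to an alkyne.

Partner A is `[CH2-:2][N+:9]#[C:7]C`, which bears C2, C7 and N9, and partner B is `C[C:3]#[C:4]CCC`, which bears C3 and C4.

Before any number, what can the drawing itself settle? Two bonds must form, C7-C3 and C2-C4. The product is drawn with a five-membered ring. C3-C4 and C7-N9 are each drawn triple on the left and double on the right. C3 carries a methyl group, C4 a propyl chain and C7 another methyl group. The drawing says nothing of the height of the barrier, of the lengths at the saddle point or of how far the bonds have come by then. Those three things have to be known.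

The forecaster reasoned that an unactivated alkyne would offer an indifferent frontier-orbital match. It reasoned that the high energy of the dipole and the large energy release on forming the ring should still hold the electronic barrier down. The forecaster expected the loss of translational and rotational entropy on association to come on top of that. The forecaster inferred a figure for the free-energy barrier from these considerations. The forecaster took C2 for the more nucleophilic end, probably wrongly, since in a simple nitrile ylide that is usually the nitrilium carbon, and reasoned that C2 should pull its bond to C4 in tighter, so that C2-C4 should be the shorter forming bond at the transition state. It expected C7-C3 to be the longer one because, on that same premise, the nitrilium carbon C7 should be less reactive. The forecaster argued that a strongly exothermic step with long forming bonds should have an early transition state.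

What stands against this in the calculation? Is there one saddle point to speak of, to begin with? The path has a single stage, and the saddle point carries a single imaginary frequency of 332i cm-1.

How long is each forming bond there? The optimised structure has C7-C3 measuring 2.45 Å at the transition state. The forecast of 2.55 Å for C7-C3 turned out 0.10 Å too long, which counts as a hit.

And the second contact? The same structure has C2-C4 measuring 2.49 Å. The forecast of 2.25 Å for C2-C4 turned out 0.24 Å too short. Side by side, C2-C4 at the transition state, 2.49 Å, is longer than C7-C3, 2.45 Å.

What distance do these contacts still have to cover? The finished ring has C7-C3 measuring 1.48 Å at the product end of the path and C2-C4 measuring 1.51 Å.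

Lengths alone leave open how much bonding exists at the saddle point, so a second measure is needed. By bond order is meant the Wiberg bond order in the IAO basis, by charge the IAO charge, at B3LYP-D3(BJ)/def2-SVP. At the saddle point, the bond order of C7-C3 at the transition state, 0.20, and that of C2-C4, 0.20, are about the same. The bonds already present stand at C3-C4 with a bond order of 2.57 at the transition state and C2-N9 with a bond order of 1.45.

How far has each forming bond come on its way to the product? C7-C3 has made 18% of its change in bond order, and C2-C4 has made 20% of its change in bond order. Over the pair, the two forming bonds have made 19% of their change in bond order on average.

That leaves the position of the saddle point on the path. The blind forecast that the transition state would be early holds: the saddle point is early.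

Is the pair in balance? C2-C4 and C7-C3 are about equally far along at the transition state, with a synchronicity of 0.96 at the transition state. What of the motion across the saddle point? C7-C3 makes up 36% of the stretching of the two forming bonds in the imaginary mode, and C2-C4 makes up 64% of the stretching of the two forming bonds in the imaginary mode.

Does charge pass between the molecules on the way up? Partner A has given up 0.10 e of charge at the transition state, and partner B has taken up 0.10 e of charge at the transition state. And the frontier orbitals, taken in both directions? The gap from the HOMO of partner A to the LUMO of partner B at B3LYP-D3(BJ)/def2-SVP, 6.5 eV, and the gap from the HOMO of partner B to the LUMO of partner A at B3LYP-D3(BJ)/def2-SVP, 6.6 eV, are about the same.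

Now the energies, and the setting has to be fixed before any of them. The setting, unless another is named: free energy (harmonic, 1 M), ωB97M-V/def2-TZVP//B3LYP-D3(BJ)/def2-SVP, the gas phase, with a barrier measured from the separated molecules.

What does it cost to bend each molecule into its saddle-point shape? The electronic distortion energy of partner A at B3LYP-D3(BJ)/def2-SVP in the gas phase, 10.6 kcal/mol, is larger than that of partner B, 8.4 kcal/mol. What comes back from their contact? The 10.6 kcal/mol of electronic energy to distort partner A, the 8.4 kcal/mol of electronic energy to distort partner B and the electronic interaction energy of -10.2 kcal/mol between them add up to the barrier of 8.8 kcal/mol in electronic energy above the separated molecules at B3LYP-D3(BJ)/def2-SVP in the gas phase.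

What lies on the product side of the path? The calculation arrives at a reaction energy of -76.7 kcal/mol at ωB97M-V/def2-TZVP//B3LYP-D3(BJ)/def2-SVP in the gas phase, in free energy (harmonic, 1 M), between the separate, relaxed molecules of the two sides.

One question remains, the climb in free energy. It comes out as a barrier of 22.8 kcal/mol at ωB97M-V/def2-TZVP//B3LYP-D3(BJ)/def2-SVP in the gas phase, in free energy (harmonic, 1 M), above the separated molecules. The blind forecast of 24.0 kcal/mol for the barrier in free energy (harmonic, 1 M) above the separated molecules at ωB97M-V/def2-TZVP//B3LYP-D3(BJ)/def2-SVP in the gas phase turned out 1.2 kcal/mol too high, which counts as a hit.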